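Start from the drawing: `C[C@:3]1([CH:1]=O)[CH:4]=[CH:7][CH:5]=[C:2]1c1ccccn1`. The five-membered ring holds one saturated carbon, C3, and it bears a methyl group and the formyl group, whose carbon is C1. On one side of C3 sits C2, which carries the pyridyl ring and no hydrogen. On the other side sits C4, which carries a hydrogen and nothing else. The ring double bonds are C2-C5 and C4-C7, with C5-C7 as the single bond between them.

The formyl carbon can leave C3 in two directions, and C1-C3 breaks on both paths. One direction gives the shift onto the substituted carbon: `C[C@:3]1([CH:1]=O)[CH:4]=[CH:7][CH:5]=[C:2]1c1ccccn1>>C[C:3]1=[CH:4][CH:7]=[CH:5][C@@:2]1(c1ccccn1)[CH:1]=O`. Here C1-C2 forms, and the product is `C[C:3]1=[CH:4][CH:7]=[CH:5][C@:2]1([CH:1]=O)c1ccccn1`. In the drawing, C3-C4 and C5-C7 rise to double bonds, while C2-C5 and C7-C4 drop to single bonds. The other direction gives the shift away from the group: `C[C@:3]1([CH:1]=O)[CH:4]=[CH:7][CH:5]=[C:2]1c1ccccn1>>C[C:3]1=[C:2](c2ccccn2)[CH:5]=[CH:7][C@@H:4]1[CH:1]=O`. Here C1-C4 forms, and the product is `C[C:3]1=[C:2](c2ccccn2)[CH:5]=[CH:7][C@@H:4]1[CH:1]=O`. In this drawing, C3-C2 and C7-C5 rise to double bonds, while C4-C7 and C5-C2 drop to single bonds. The two paths share the migrating carbon, the broken bond and the ring. They differ in the atom that receives C1: C2 with its pyridyl ring, or C4 with its hydrogen.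

From these structures one would expect the receiving carbon to make the difference. The forecaster reasoned that a shift onto C2 would build a new quaternary centre holding both the pyridyl ring and the formyl group. It reasoned that the pyridyl ring would have to twist as C2 pyramidalized, and that conjugation with the diene would be lost along the way. The forecaster expected that a shift onto C4 would meet only a hydrogen and would keep that conjugation. The forecaster expected that the shift away from the group would have the lower barrier. The forecaster reasoned that the gap would come from the terminus alone, since the migration itself would be the same on both paths.

Unless the sentence names something else, read every energy as electronic energy at ωB97M-V/def2-TZVP on geometries from B3LYP-D3(BJ)/def2-SVP in the gas phase and every barrier as measured from the reactant at its lowest located minimum. On the direction of the shift, the blind forecast that the shift away from the group path would have the lower barrier holds: the barrier in electronic energy above the reactant at its lowest located minimum at ωB97M-V/def2-TZVP//B3LYP-D3(BJ)/def2-SVP in the gas phase on the shift away from the group path, 16.4 kcal/mol, is lower than that on the shift onto the substituted carbon path, 18.0 kcal/mol. The blind forecast of 3.0 kcal/mol for the gap by which the shift away from the group path would lie below the other, both barriers taken in electronic energy above the reactant at its lowest located minimum at ωB97M-V/def2-TZVP//B3LYP-D3(BJ)/def2-SVP in the gas phase, came out 1.4 kcal/mol too large, which counts as a hit.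

Now the transition states, one path at a time, with one convention to note: bond orders are Wiberg bond orders in the IAO basis, at B3LYP-D3(BJ)/def2-SVP. Onto C2, the optimised structure has lengths of 1.90 Å for C1-C2 and 1.94 Å for C1-C3 at the transition state of the shift onto the substituted carbon path. The same structure comes with a synchronicity of 0.88 at the transition state of the shift onto the substituted carbon path. On average the two forming and breaking bonds stand at 54% of their change in bond order at the transition state of the shift onto the substituted carbon path. Toward C4, the calculation shows lengths of 1.85 Å for C1-C4 and 1.88 Å for C1-C3 at the transition state of the shift away from the group path, and alongside them stands a synchronicity of 0.93 at the transition state of the shift away from the group path. On average the two forming and breaking bonds stand at 52% of their change in bond order at the transition state of the shift away from the group path. Setting the two side by side, the mean share of their change in bond order that the two forming and breaking bonds have made at the transition state of the shift onto the substituted carbon path, 54%, and that at the transition state of the shift away from the group path, 52%, are about the same. As for position along the path, the transition state is central in both paths.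

Next, the two products. The reaction energy in electronic energy between the reactant and the product, each at its lowest located minimum at ωB97M-V/def2-TZVP//B3LYP-D3(BJ)/def2-SVP in the gas phase on the shift onto the substituted carbon path, 4.4 kcal/mol, is higher than that on the shift away from the group path, 1.6 kcal/mol.

Back to the fork itself. The shift away from the group path is favoured over the shift onto the substituted carbon path, of the paths computed, and the barrier in electronic energy above the reactant at its lowest located minimum at ωB97M-V/def2-TZVP//B3LYP-D3(BJ)/def2-SVP in the gas phase of the shift away from the group path lies 1.6 kcal/mol below that of the shift onto the substituted carbon path. For comparison, here is the pair from the method used for the geometries: the barrier in electronic energy above the reactant at its lowest located minimum at B3LYP-D3(BJ)/def2-SVP in the gas phase on the shift away from the group path, 15.9 kcal/mol, is lower than that on the shift onto the substituted carbon path, 17.8 kcal/mol.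

Where do the two transition states differ in the breaking bond? C1-C3 at the transition state of the shift onto the substituted carbon path, 1.94 Å, is longer than that bond at the transition state of the shift away from the group path, 1.88 Å. And the barrier beside the C1-C3 distance at the transition state?

In this pair the lower barrier in electronic energy above the reactant at its lowest located minimum at ωB97M-V/def2-TZVP//B3LYP-D3(BJ)/def2-SVP in the gas phase goes with the shorter C1-C3 distance at the transition state.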